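`[CH:2]#[N+:9][S-:4].C[C:6](C)=[CH:3]C=O>>C[C:6]1(C)[CH:2]=[N:9][S:4][C@@H:3]1C=O`

`[CH:2]#[N+:9][S-:4].C[C:6](C)=[CH:3]c1ccncc1>>C[C:6]1(C)[CH:2]=[N:9][S:4][C@H:3]1c1ccncc1`

Each of the two reactions drawn here, read from left to right, is a 1,3-dipolar cycloaddition of a nitrile sulfide to an alkene.

The single change between the two structures is the group on C3: the formyl member carries a formyl group there, and the 4-pyridyl member carries a pyridine ring joined through the ring carbon opposite its nitrogen. Everything else in the drawing is shared. The dipole is the same molecule in both: C2 bears one hydrogen and is triply bonded to N9, and N9 is bonded to S4, with the formal plus charge on N9 and the formal minus charge on S4. In the alkene, C6 and C3 are joined by a double bond; C6 bears two methyl groups, and C3 bears one hydrogen and the varied group.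

In both members, C2-C6 forms and S4-C3 forms. No bond breaks as drawn. C6-C3 drops to a single bond, and C2-N9 is drawn as a double bond in the product. The varied group sits directly on C3, an atom that gains a bond.

Each product is a five-membered ring holding one sulfur and one nitrogen, bonded to each other. Its ring atoms run C6, C2, N9, S4, C3, with the two methyl groups on C6 and the varied group on C3.

Either member's barrier starts from the separated molecules; the kind of energy and the level stay the same throughout: electronic energy, at B3LYP-D3(BJ)/def2-SVP; which barrier is the lower is said only for gaps over 1.0 kcal/mol; one set of geometries, from the gas phase, serves both media. The formyl member's barrier stands at 4.2 kcal/mol and the 4-pyridyl member's at 6.3 kcal/mol in the gas phase; between the two lies a gap of 2.1 kcal/mol, the formyl member being the lower. The barriers in a conductor-like polarizable continuum model of toluene are 5.4 kcal/mol for the formyl member and 7.4 kcal/mol for the 4-pyridyl member; the gap is 2.0 kcal/mol, and the lower barrier is the formyl member's. Set against the gas phase, the conductor-like model of toluene moves the formyl member's barrier by +1.2 kcal/mol and the 4-pyridyl member's by +1.1 kcal/mol: the gap (the 4-pyridyl member's barrier less the formyl member's) goes from +2.1 kcal/mol to +2.0 kcal/mol and so moves by 0.1 kcal/mol. Among 522 counted pairs that 364 reactions of the class form, a single barrier moves by a median of 1.5 kcal/mol, the gap of a pair by a median of 0.3 kcal/mol, signs left aside; eight of ten gaps keep within 0.6 kcal/mol; among the 284 pairs with a called gap in the gas phase the order is the same in the conductor-like model of toluene for 258, the other way round for none and too close to call for 26; this pair is one of those counted. When a further pair of the class is taken up, carry the gap over from the gas phase to the conductor-like model of toluene unchanged and allow 0.6 kcal/mol, which covers eight cases of ten; a single barrier is another matter: its median move, 1.5 kcal/mol, is at least twice the gap's, 0.3 kcal/mol; none of these numbers says how accurate the continuum model is. The gap of this pair moves by 0.1 kcal/mol, which lies within the 0.6 kcal/mol of eight in ten; the formyl member has the lower barrier in the gas phase and in the conductor-like model of toluene alike: the order holds.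

How often such an estimate holds was counted on some computed cases of the class; for further cases it may hold less often.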